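A: The forecaster could see the two drawn structures, `C=[C:2]1[C:1](C)(N)[C:7]12C[CH:4]2C` and `C=C1/C(=C(\C)N)CC1C`, the bonds that change, and what was asked. No energy and no optimised geometry lay before it.

B: What do the drawings alone say?

A: In the reactant C7 is a spiro carbon shared by two three-membered rings. One ring holds C2 and C1, the other holds C4. C2 carries the exocyclic methylene group. C1 carries a methyl group and the amino group, and C4 carries a methyl group. C4-C2 forms, C4-C7 breaks and C2-C1 breaks. In the product C7-C1 is drawn as a double bond outside a four-membered ring.

B: How did the forecaster get from there to a barrier?

A: The forecaster reasoned that trading two small rings for one four-membered ring and an amino-substituted alkene should release much energy. It reasoned that the amino group on C1 would support the character developing there as C2-C1 stretches, and that the two methyl groups would help somewhat. The forecaster expected these effects to bring the barrier down. It thought, though, that a ring carbon-carbon bond would still have to be broken against an alkene with scant activation.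

B: And the geometry?

A: The forecaster expected the two bonds at C4 to be roughly midway at the saddle. The breaking bond should be the shorter of the two, since the energy release was expected to pull the geometry toward the reactant side. The guessed position of the transition state was central.

B: Then the computed geometry. What surrounds C4 at the saddle point?

A: The reacting atoms form a ring of four atoms there. The new contact comes out as a C4-C2 distance of 1.89 Å at the transition state. The forecast of 2.20 Å for C4-C2 was 0.31 Å too long.

B: And the bond that C4 gives up?

A: The optimised structure has a C4-C7 distance of 1.84 Å. On this bond, the forecast of 2.02 Å for C4-C7 was 0.18 Å too long.

B: What about C2-C1?

A: It shows a C2-C1 distance of 1.52 Å, against a C2-C1 distance of 1.49 Å at the reactant end of the path.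

B: How high is the climb?

A: A convention comes in here: the level is B3LYP-D3(BJ)/def2-SVP in the gas phase and the energies are given in electronic energy, unless something else is named; a barrier is counted from the minimum at the reactant end of the path. The calculation finds a 54.9 kcal/mol barrier in electronic energy above the minimum at the reactant end of the path at B3LYP-D3(BJ)/def2-SVP in the gas phase. As to that height, the blind forecast of 37.0 kcal/mol for the barrier in electronic energy above the minimum at the reactant end of the path at B3LYP-D3(BJ)/def2-SVP in the gas phase was 17.9 kcal/mol too low.

B: How far have the bonds come at the top?

A: A word on terms: by bond order is meant the Wiberg bond order in the IAO basis, by charge the IAO charge. C4-C2 stands at 46% of its change in bond order at the transition state, and C4-C7 stands at 57% of its change in bond order. C2-C1 stands at 6% of its change in bond order. On average the three forming and breaking bonds stand at 36% of their change in bond order.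

B: Where does that put the saddle point on the path?

A: Regarding its position, the blind forecast that the transition state would be central does not hold: the saddle point is early.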